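Bonds to make and break in `N#CC[N+:7]([CH-:2][CH:9]=[CH2:6])=[CH2:1]>>N#CC[N:7]1[CH:2]=[CH:9][CH2:6][CH2:1]1`: C1-C6 is the one bond that forms, nothing breaks outright, and the other three changes are changes of order. The step drawn here, read from left to right, is a 1,5-electrocyclisation of a C-vinyl azomethine ylide.

Note to self: keep the chain in view. The reactant `[CH2:6]=[CH:9][CH-:2][N+:7](=[CH2:1])CC#N` is open-chain, and its reacting atoms run C1, N7, C2, C9, C6. C1 is a methylene end, joined to N7 by a double bond. N7 bears the formal plus charge and has three neighbours: C1, C2 and the methylene carbon of the cyanomethyl group. C2 bears the formal minus charge and one hydrogen, and it has single bonds to N7 and C9. C9 has one hydrogen and a double bond to C6. C6 is the second methylene end, the terminal carbon of the vinyl group. C1 and C6 each bear two hydrogens and no substituent.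

Now the changes. The two methylene ends join through C1-C6. N7-C1 drops to a single bond. C9-C6 drops to a single bond as well. C2-C9 rises to a double bond. The cyanomethyl group takes part in none of this and stays on N7 throughout.

What is new in the product `N#CC[N:7]1[CH:2]=[CH:9][CH2:6][CH2:1]1` is a five-membered ring holding N7, with C1 and C6 now adjacent methylene carbons, the ring's one double bond between C2 and C9, and no formal charge on any atom.

Electronic energies in the gas phase, barriers from the reactant at its lowest located minimum; both levels on geometries from B3LYP-D3(BJ)/def2-SVP. This step's barrier reads 10.2 kcal/mol at B3LYP-D3(BJ)/def2-SVP and 10.8 kcal/mol at B3LYP-D3(BJ)/def2-TZVP, a move by +0.6 kcal/mol. That move has a median of +0.5 kcal/mol in its class (93 steps computed alike) and runs from +0.3 kcal/mol to +1.0 kcal/mol in eight of ten: this step lies inside that span. Between B3LYP-D3(BJ)/def2-SVP and B3LYP-D3(BJ)/def2-TZVP the class's median move is small, +0.5 kcal/mol: on a next step of this class computed alike it is the allowance that counts: 0.5 kcal/mol around the barrier at B3LYP-D3(BJ)/def2-SVP with the median added, as in eight of ten or more of these steps. For this step the sum is 10.7 kcal/mol and the barrier at B3LYP-D3(BJ)/def2-TZVP 10.8 kcal/mol: 0.1 kcal/mol apart, within the allowance; taken as it is, the barrier at B3LYP-D3(BJ)/def2-SVP misses that at B3LYP-D3(BJ)/def2-TZVP by 0.6 kcal/mol; this step is one of the 93 steps counted.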